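`Br[C@H:4]1[CH:7]=[CH:6][CH2:9]1`

Bromine is the one substituent on this ring, and it sits on C4, with a single hydrogen on the same carbon: `Br[C@H:4]1[CH:7]=[CH:6][CH2:9]1>>Br/[CH:4]=[CH:7]\[CH:6]=[CH2:9]`. As drawn, from left to right, this step is an electrocyclic ring opening of a cyclobutene.

Read as a starting material, the left side is a four-membered carbon ring with one double bond. Going round the ring from the bromine, C4 is bonded to C7 and to C9, C7 is double-bonded to C6, and C6 is bonded to C9, which closes the ring. C7 and C6 are the two alkene carbons, and each carries one hydrogen. C9 is a plain methylene with two hydrogens and no substituent. C4 is the one stereocentre in the molecule, and it is drawn with a defined configuration. It is joined directly to the double bond through C7, so the bromine is allylic. C9 is joined to the other alkene carbon, C6.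

Four bonds change, and all of them lie among these four ring carbons. The ring bond C4-C9 breaks, which separates the bromine-bearing carbon from the methylene. C4-C7 rises to a double bond. C6-C9 rises to a double bond. C7-C6 drops to a single bond. The carbon-bromine bond stays in place, and every hydrogen stays on its carbon.

What is new on the right is an open chain of four carbons with two double bonds. C4 now bears its bromine and one hydrogen on a double bond and is no longer a stereocentre, and C9 is a methylene end. As drawn, the bromine and C6 stand on the same side of C4-C7.

Gas phase, electronic energies, barriers from the reactant at its lowest located minimum; the geometries come from B3LYP-D3(BJ)/def2-SVP. From B3LYP-D3(BJ)/def2-SVP to B3LYP-D3(BJ)/def2-TZVP this step's barrier goes from 44.2 kcal/mol to 42.5 kcal/mol: by -1.7 kcal/mol. For that change the class's median is -2.1 kcal/mol over 208 steps computed alike; eight of ten lie between -2.4 kcal/mol and -1.6 kcal/mol; this step lies inside that span. Add the class's median to a barrier at B3LYP-D3(BJ)/def2-SVP: in eight of ten or more of these steps the sum lay within 0.5 kcal/mol of the barrier at B3LYP-D3(BJ)/def2-TZVP; on a next step of the class allow for as much. This step's own sum, 42.1 kcal/mol, misses its barrier at B3LYP-D3(BJ)/def2-TZVP by 0.4 kcal/mol: within the allowance.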